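Drawn flat, the reactant `C[N:3](/[C:7](N)=[N:6]/O)[CH2:8]N` has a central carbon, C7, carrying three nitrogens. One is an amino group that takes no part in the bond changes. The second is N3, which bears a methyl group and the aminomethyl carbon C8. The third is N6, drawn with a double bond to C7 and carrying a hydroxyl group. C8 is a methylene with its own amino group attached.

Both channels change the same four bonds. C8-N3 breaks and C8-N6 forms, which moves the aminomethyl group from one nitrogen of the unit to the other. In the drawings N3-C7 rises to a double bond and C7-N6 drops to a single bond. The reacting atoms N3, C7, N6 and C8 form a ring of four atoms at the saddle point. The fork lies only in the geometry about the new double bond. Channel 1 gives `C/[N:3]=[C:7](/N)[N:6](O)[CH2:8]N` and channel 2 gives `C/[N:3]=[C:7](\N)[N:6](O)[CH2:8]N`, two isomers that differ in the side of that double bond on which the methyl group of N3 sits.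

What would one say from the structures alone? The forecaster reasoned that the space around the four-membered arrangement would decide between the two. It pictured the migrating carbon bridging the two nitrogens, and it thought that the methyl group would have either to sit beside that bridge or to turn toward the small amino group on the central carbon. The forecaster argued that channel 2 would keep the methyl group clear of the bridging carbon and of the hydroxyl group. The forecaster expected that channel 2 would have the lower barrier, and it expected a clear gap between the two.

Now the saddle points themselves, taken one picture each. For channel 1 the calculation gives C8-N6 at 2.40 Å and C8-N3 at 2.49 Å at the transition state of channel 1. For channel 2 it gives C8-N6 at 2.46 Å and C8-N3 at 2.40 Å at the transition state of channel 2. Set side by side on the breaking bond, C8-N3 at the transition state of channel 1, 2.49 Å, is longer than that bond at the transition state of channel 2, 2.40 Å. On the forming bond, C8-N6 at the transition state of channel 2, 2.46 Å, is longer than that bond at the transition state of channel 1, 2.40 Å.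

A word on how bond change is gauged: bond orders are Wiberg bond orders in the IAO basis and charges are IAO charges, at B3LYP-D3(BJ)/def2-SVP on the data set's geometries. By that gauge, at the transition state of channel 1, C8-N3 is further along than C8-N6, and at the transition state of channel 2, C8-N3 is further along than C8-N6. On its position between the two sides, the transition state is central in both channels. The charges add this: the two channels are about the same in the charge on C8 and the charge on N3, all at the transition state.

Next the energies, with the convention stated once: unless something else is named, an energy here is an electronic energy at B3LYP-D3/TZVP in the gas phase, and a barrier is counted from the reactant as the data set optimised it on its own. The energies are the RGD1 data set's own, at B3LYP-D3/TZVP; the set assigned each saddle point to its reaction with a trained classifier and reports no path followed from any of them at a DFT level; bond orders and charges are ours, at B3LYP-D3(BJ)/def2-SVP on the data set's geometries. For the two products the calculation finds that the reaction energy in electronic energy at B3LYP-D3/TZVP in the gas phase (between the molecules of the two sides, each as the data set optimised it on its own) on channel 1, 3.8 kcal/mol, and that on channel 2, 3.8 kcal/mol, are about the same.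

On which barrier stands where: the blind forecast that channel 2 would have the lower barrier holds: the barrier in electronic energy at B3LYP-D3/TZVP in the gas phase (above the reactant as the data set optimised it on its own) on channel 1, 53.7 kcal/mol, is higher than that on channel 2, 52.5 kcal/mol. By the calculation, the barrier in electronic energy at B3LYP-D3/TZVP in the gas phase (above the reactant as the data set optimised it on its own) of channel 2 lies 1.2 kcal/mol below that of channel 1. On the size of that gap: the blind forecast of 4.0 kcal/mol for the gap by which channel 2 would lie below the other, both barriers taken in electronic energy at B3LYP-D3/TZVP in the gas phase (above the reactant as the data set optimised it on its own), came out 2.8 kcal/mol too large. Among the two, channel 2 is favoured over channel 1, of the channels that the data set holds from this reactant.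

And the length of the breaking bond at the transition state?

In this pair the lower barrier in electronic energy at B3LYP-D3/TZVP in the gas phase goes with the shorter C8-N3 distance at the transition state.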